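`C[C:5](CC#N)=[CH2:7].Fc1c(F)c(F)c([C:8](=[O:10])[O:6][OH:9])c(F)c1F>>C[C@@:5]1(CC#N)[CH2:7][O:9]1.Fc1c(F)c(F)c([C:8]([OH:10])=[O:6])c(F)c1F`

`C[C:5](C(F)(F)F)=[CH2:7].Fc1c(F)c(F)c([C:8](=[O:10])[O:6][OH:9])c(F)c1F>>C[C@@:5]1(C(F)(F)F)[CH2:7][O:9]1.Fc1c(F)c(F)c([C:8]([OH:10])=[O:6])c(F)c1F`

Each of the two reactions drawn here, read from left to right, is an epoxidation of an alkene by a peracid (the Prilezhaev reaction).

The one change between the two structures is the group on C5: the cyanomethyl member has a methylene carrying a cyano group there, and the trifluoromethyl member has a carbon carrying three fluorines. That group sits directly on C5, one of the two alkene carbons, so it stands on an atom that gains a bond. The rest of the alkene is alike in both: C5 also holds a methyl group and is double-bonded to C7, a plain methylene end. The oxidant is the same peracid in both, built on a benzene ring with five fluorines. Its acid carbon C8 has a double bond to O10 and a single bond to O6, and O6 is joined to O9, which holds H9.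

O9 is the oxygen handed over to the alkene. C7-O9 forms and C5-O9 forms, and C7-C5 drops to a single bond. On the peracid side, O9-O6 breaks, O9-H9 breaks and H9-O10 forms. C8-O10 drops to a single bond, and O6-C8 rises to a double bond.

Each alkene ends up as an epoxide, a three-membered ring of two carbons and one oxygen, with the methyl and the varied group on one ring carbon. The peracid ends up as pentafluorobenzoic acid.

The kind of energy and the level stay the same throughout: electronic energy, at B3LYP-D3(BJ)/def2-SVP; at 1.0 kcal/mol or less a gap counts as too close to call; the two barriers have one kind of zero: the separated molecules; the geometries come from the gas phase for both media.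

The barriers in the gas phase are 9.7 kcal/mol for the cyanomethyl member and 12.8 kcal/mol for the trifluoromethyl member; between the two lies a gap of 3.1 kcal/mol, the cyanomethyl member being the lower.

In a conductor-like polarizable continuum model of toluene one finds a barrier of 8.9 kcal/mol for the cyanomethyl member and of 11.8 kcal/mol for the trifluoromethyl member; between the two lies a gap of 2.9 kcal/mol, the cyanomethyl member being the lower.

From the gas phase to the conductor-like model of toluene the cyanomethyl member's barrier moves by -0.8 kcal/mol and the trifluoromethyl member's by -1.0 kcal/mol; the trifluoromethyl member's barrier less the cyanomethyl member's makes a gap of +3.1 kcal/mol before the change and of +2.9 kcal/mol after, a move of 0.2 kcal/mol.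

Among 549 counted pairs that 402 reactions of the class form, barriers move by 0.8 kcal/mol in the median, gaps by 0.3 kcal/mol, each taken without its sign; in eight of ten pairs the gap moves by 0.7 kcal/mol at most; 388 of the pairs have a gap that is called in the gas phase: in the conductor-like model of toluene the order is kept in 357 of these, turned round in none and too close to call in 31; this pair is one of those counted.

Turning to a further pair of the class, what the gap is in the gas phase serves as the estimate in the conductor-like model of toluene, and 0.7 kcal/mol is what eight of ten keep within; a single barrier is another matter: its median move, 0.8 kcal/mol, is at least twice the gap's, 0.3 kcal/mol; how true the continuum model is lies outside these numbers.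

This pair's own move of the gap, 0.2 kcal/mol, lies within the 0.7 kcal/mol of eight in ten; and the order stands: the lower barrier is the cyanomethyl member's in the gas phase and in the conductor-like model of toluene.

How often such an estimate holds was counted on some computed cases of the class; for further cases it may hold less often.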